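Start with the groups on the two reacting atoms, as the drawing has them: `C[C@@H:1](CO)[NH:6]C=O>>C/[C:1](CO)=[N:6]/C=O.[H][H]`. A class here gathers steps in which the same bonds change; in this step a hydrogen-hydrogen bond forms, a carbon-hydrogen bond breaks, a hydrogen-nitrogen bond breaks and a carbon-nitrogen single bond becomes a double bond; its fellow members are steps that start from one molecule, from two public data sets, recomputed here. The class takes in which changing bonds share an atom and leaves out all else in a structure; in size the members go up to 8 non-hydrogen atoms.

The reactant, `C[C@@H:1](CO)[NH:6]C=O`, is the formamide of a small amino alcohol, and neither it nor either product carries a formal charge as drawn. C1 is a stereocentre, with four different groups on it: a methyl group, a hydroxymethyl group, the nitrogen N6 and the hydrogen H1. The hydroxyl group stands one carbon away from C1. N6 is bonded to C1 and carries a formyl group and the hydrogen H6, which puts a carbonyl carbon directly on this reacting atom. The two hydrogens that react therefore stand on neighbouring atoms, and the reactant has three heteroatoms: N6, the formyl oxygen and the hydroxyl oxygen.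

Two bonds break in this step: C1-H1 and N6-H6. One bond forms: H1-H6 joins the two hydrogens into the second product, `[H][H]`, a hydrogen molecule. C1-N6 rises to a double bond in the other product, `C/[C:1](CO)=[N:6]/C=O`, an imine, where C1 now bears the methyl and hydroxymethyl groups and N6 bears the formyl group, with no hydrogen left on either atom. At the saddle point, C1, N6, H1 and H6 make up a ring of four atoms.

In this class one molecule passes through the saddle point; level, geometries and harmonic frequencies: B3LYP-D3(BJ)/def2-SVP; an ideal gas, 298.15 K, 1 atm; barriers count from the minimum at the reactant end of the path. From electronic to Gibbs free energy a barrier adds three changes: zero-point energy, thermal enthalpy, and entropy times minus the temperature. This step has an electronic barrier of 97.6 kcal/mol; in free energy it stands at 91.3 kcal/mol: a correction of -6.3 kcal/mol. Over 50 counted steps of the class: a median correction of -7.0 kcal/mol, -8.6 kcal/mol to -6.2 kcal/mol for four in five; this step's correction lies inside that range. The rule to carry over: electronic barrier less 7.0 kcal/mol gives the barrier in free energy, within 1.6 kcal/mol for at least four in five counted steps. Checked on this step itself: 90.6 kcal/mol from the rule, 91.3 kcal/mol from the calculation, a distance of 0.7 kcal/mol, inside the margin.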